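The drawn reaction is `c1(OC)cc(/[CH:2]=[CH:3]/C(C)=O)cc(c1O[C@H]1[C@H](O)[C@H]([C@@H]([C@@H](CO)O1)O)O)OC.[cH:8]1[cH:4][cH:6][cH:7]o1>>c1c(c(O[C@H]2[C@H](O)[C@@H](O)[C@H](O)[C@@H](CO)O2)c(cc1[C@@H:2]1[C@@H:3](C(=O)C)[C@H:7]2O[C@@H:8]1[CH:4]=[CH:6]2)OC)OC`. On the left stand the substrate and the furan. The aryl ring of the substrate carries two methoxy groups flanking an oxygen that links it to a sugar ring. The same aryl ring bears the alkene between C2 and C3, with an acetyl group on C3. In the furan the ring oxygen is bonded to C8 and C7, and C4 and C6 lie between those two carbons. Two bonds form, C2-C8 and C3-C7. In the product C2-C3 is a single bond, a double bond joins C4 and C6, and the oxygen bridges C7 and C8.

The drawing shows a Diels-Alder reaction.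

The forecaster was given the drawings, the changing bonds, the method and the questions, but no number. The forecaster reasoned that the furan would be a poor diene because it must give up the stabilisation of its ring. The forecaster judged the alkene to be only moderately activated, because the acetyl group would pull electrons from it and the aryl ring at C2 would push density back. Part of the conjugation between that ring and the alkene should be lost at the saddle point. Substitution at C2 should add a further cost. The forecaster expected these costs to come on top of the barrier of a simple enone with furan.

For the geometry, the forecaster reasoned that the acetyl group would polarise the alkene and make C2 its electrophilic end. C8 should therefore bond to C2 ahead of the other end, which would make C2-C8 the shorter forming bond. C3-C7 should be the longer one because negative charge should build at C3 toward the acetyl group. The forecaster thought that the aryl group at C2 would make the two bonds less uneven than in an unsubstituted enone.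

The origin of both geometries and energies is OrbMol v2 (a neural network potential). The potential was fitted to ωB97M-V with def2-TZVPD. A small network trained on related steps at the potential's target DFT level corrected geometries and energies alike.

The measure is gas-phase electronic energy, from the complex of the two partners.

The calculation yields a barrier of 26.0 kcal/mol; the blind forecast of 25.0 kcal/mol for the barrier ended up 1.0 kcal/mol too low. The energy balance of the step is a reaction energy that comes to -3.1 kcal/mol between the two end minima. The barrier counts from a single conformer and arrangement of the partners, and a lower one is not ruled out.

The saddle point itself comes next. GFN2-xTB supplied both the charges and the Wiberg bond orders. Within the furan ring the saddle point has a C8-C4 bond order of 1.28 in the transition structure, a C4-C6 bond order of 1.57 and a C6-C7 bond order of 1.30. The alkene of the substrate shows a C2-C3 bond order of 1.38. Between the partners, the substrate has taken up electron density at the transition state, and the furan has given up electron density at the saddle point. The two forming bonds have a C2-C8 bond order of 0.40 at the transition state and a C3-C7 bond order of 0.33.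

In the product the computation finds C2-C8 of length 1.57 Å at the product end of the path and a C3-C7 distance of 1.57 Å at the path's end. The computed saddle point has C2-C8 of length 2.04 Å in the transition structure; the forecast of 2.08 Å for C2-C8 lay 0.04 Å too long. The other forming bond shows C3-C7 measuring 2.16 Å in the transition structure; the forecast of 2.40 Å for C3-C7 ended up 0.24 Å too long. The carbonyl group on the alkene lies away from the diene (exo), and the other approach is not told here.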